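When this step reaches its transition state, which of its two new bonds has come further? The reaction as drawn is `CC(=O)c1ccc([C:5]#[N+:7][CH2-:6])cc1.COC(=O)[C:1]#[N:3]>>COC(=O)[C:1]1=[N:3][CH2:6][N:7]=[C:5]1c1ccc(C(C)=O)cc1`. As drawn, from left to right, this step is a 1,3-dipolar cycloaddition of a nitrile ylide to a cyano group. Partner A is `[CH2-:6][N+:7]#[C:5]c1ccc(C(C)=O)cc1`, which bears C5, C6 and N7, and partner B is `COC(=O)[C:1]#[N:3]`, which bears C1 and N3.

Partner A has a positive formal charge on N7 and a negative one on its methylene end, C6, while C5 bears the benzene ring with its para acetyl group. Partner B has the ester group on C1. Two bonds form, C5-C1 and C6-N3, and none is drawn as breaking. The product holds a five-membered ring. C1-N3, a triple bond in partner B, stands as a double bond in the product, as does C5-N7, a triple bond in partner A, whereas C6-N7 is drawn single on both sides. Which partner supplies electrons as the two meet, how far has each new bond come, and what has become of the existing bonds C1-N3 and C6-N7?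

For the orbitals of the two partners, the gap from the HOMO of partner A to the LUMO of partner B at B3LYP-D3(BJ)/def2-SVP, 3.6 eV, is smaller than the gap from the HOMO of partner B to the LUMO of partner A at B3LYP-D3(BJ)/def2-SVP, 6.7 eV. Bond orders are Wiberg bond orders in the IAO basis and charges are IAO charges, at B3LYP-D3(BJ)/def2-SVP. On the question of electrons, partner A has given up 0.22 e of charge at the transition state, and partner B has taken up 0.22 e of charge at the transition state.

The optimised saddle point has a single imaginary frequency of 291i cm-1, and its geometry shows C5-C1 at 2.24 Å and C6-N3 at 2.37 Å at the transition state. For comparison, the calculation places C5-C1 at 1.50 Å at the product end of the path and C6-N3 at 1.45 Å. In terms of bond order, C5-C1 has made 23% of its change in bond order at the transition state, and C6-N3 has made 21% of its change in bond order. The opening question now has its answer: C5-C1 and C6-N3 are about equally far along at the transition state, with a synchronicity of 0.96 at the transition state. The bonds already present in the partners show C1-N3 with a bond order of 2.59 at the transition state and C6-N7 with a bond order of 1.52. This is an early transition state, and the path has a single stage.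

How high does this point stand, and where does the step end? What follows is free energy (low modes after Grimme, 1 atm) at ωB97X-D/def2-SVP on geometries from B3LYP-D3(BJ)/def2-SVP in the gas phase, with each barrier counted from the complex of the two partners, wherever nothing else is named. The calculation gives a 9.4 kcal/mol barrier in free energy (low modes after Grimme, 1 atm) above the complex of the two partners at ωB97X-D/def2-SVP//B3LYP-D3(BJ)/def2-SVP in the gas phase. The step ends with a reaction energy of -58.7 kcal/mol in free energy (low modes after Grimme, 1 atm) between the minima at the two ends of the path at ωB97X-D/def2-SVP//B3LYP-D3(BJ)/def2-SVP in the gas phase.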